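`Brc1ccc(-[c:9]2[n:8][n:1][cH:4][n:10][n:6]2)cc1.CO[C:5]#[CH:11]>>CO[C:5]1=[CH:11][C@H:4]2[N:1]=[N:8][C@:9]1(c1ccc(Br)cc1)[N:6]=[N:10]2`

`Br[c:9]1[n:8][n:1][cH:4][n:10][n:6]1.CO[C:5]#[CH:11]>>CO[C:5]1=[CH:11][C@@H:4]2[N:1]=[N:8][C@@:9]1(Br)[N:6]=[N:10]2`

Read from left to right, both reactions drawn here are of one class: each is a Diels-Alder reaction of an azine with an alkyne.

The alkyne partner is the same in both reactions: methoxyethyne, whose triple bond C5-C11 carries a methoxy group on C5 and a hydrogen on C11. The azine core is also the same: a six-membered ring of two carbon and four nitrogen atoms, running C9, N8, N1, C4, N10, N6 and back to C9, with the nitrogens in two adjacent pairs, N8 with N1 and N6 with N10. C4 carries a hydrogen. In both the 4-bromophenyl member and the bromo member, two bonds form, C9-C5 and C4-C11, which join the two ring carbons to the two alkyne carbons, and no bond is drawn as breaking. C5-C11 is a double bond in the product. C9-N6, C9-N8, N1-C4 and N10-C4 are single bonds there, and N6-N10 and N8-N1 are double bonds. The one group that is changed sits on C9, an atom that gains a bond. In the 4-bromophenyl member it is a benzene ring joined to C9 through one ring carbon, with bromine on the opposite ring position; in the bromo member it is a bromine atom bonded directly to C9. Each product is a bicyclic adduct with C4 and C9 as bridgeheads, linked by three two-atom bridges: N8-N1, N6-N10 and C5-C11. C4 keeps its hydrogen, C9 the changed group and C5 the methoxy group.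

Two barriers that lie 1.0 kcal/mol or less apart count as too close to call; both levels use one set of geometries, optimised at B3LYP-D3(BJ)/def2-SVP; the zero of both barriers is the separated molecules; the numbers compared are electronic energies in the gas phase.

The 4-bromophenyl member's barrier stands at 13.0 kcal/mol and the bromo member's at 9.7 kcal/mol at B3LYP-D3(BJ)/def2-SVP, a gap of 3.3 kcal/mol with the bromo member as the lower.

At ωB97M-V/def2-TZVP one finds a barrier of 17.1 kcal/mol for the 4-bromophenyl member and of 16.0 kcal/mol for the bromo member, a gap of 1.1 kcal/mol with the bromo member as the lower.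

Going from B3LYP-D3(BJ)/def2-SVP to ωB97M-V/def2-TZVP, the barrier of the 4-bromophenyl member moves by +4.1 kcal/mol, that of the bromo member by +6.3 kcal/mol; with its sign, as the bromo member's barrier less the 4-bromophenyl member's, the gap reads -3.3 kcal/mol and then -1.1 kcal/mol: a move of 2.2 kcal/mol.

With 100 pairs of 84 reactions of this class counted, by size, the median move is 4.1 kcal/mol for a barrier and 0.5 kcal/mol for a gap, and eight gaps of ten move by 1.2 kcal/mol or less; where the gap is called at B3LYP-D3(BJ)/def2-SVP, in 46 pairs, the order holds at ωB97M-V/def2-TZVP in 39, turns in none and is too close to call in 7; the class's count takes in this pair too.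

As for a further pair of this class, carry the gap over from B3LYP-D3(BJ)/def2-SVP to ωB97M-V/def2-TZVP unchanged and allow 1.2 kcal/mol, which covers eight cases of ten; a barrier by itself moves by 4.1 kcal/mol in the median, at least twice as far as a gap (0.5 kcal/mol); these numbers leave aside how near either level comes to the truth.

This pair's gap moves by 2.2 kcal/mol, beyond the allowance of 1.2 kcal/mol; the order of the two holds, with the bromo member the lower at B3LYP-D3(BJ)/def2-SVP as at ωB97M-V/def2-TZVP.

How often such an estimate holds was counted on some computed cases of the class; for further cases it may hold less often.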